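What happens when this amine meets ethylene, and how much does the step cost?

Let us read the drawing before anything else: `[CH2:7]=[CH2:5].CC(C)(N)[NH:8][CH3:6]>>[CH3:5][CH3:7].CC(C)(N)[N:8]=[CH2:6]`. On the left stands ethylene, whose carbons C5 and C7 are two methylene ends with no substituent on either. Beside it stands the amine. Its nitrogen N8 carries H8 and has two carbon neighbours. One is C6, a methyl carbon, and H6 is one of its hydrogens. The other is a quaternary carbon with two methyl groups and an amino group, and no bond on that carbon changes. On the right stand ethane and an imine in which N8 is doubly bonded to C6.

Now compare the two sides. H6 has moved from C6 to C7, and H8 has moved from N8 to C5. The new bonds are C7-H6 and C5-H8. C6-H6 breaks, and N8-H8 breaks. C6-N8 rises to a double bond, and C5-C7 drops to a single bond. At the transition state, the six atoms H6, H8, C5, C6, C7 and N8 form a ring.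

What should one expect from these structures alone? The forecaster reasoned that both hydrogens would cross in one cyclic pass with no intermediate. The forecaster pictured H6 as hydride-like. The forecaster thought the lone pair on N8 would ease the departure of H6 from C6. It reasoned that ethylene would pull neither hydrogen first and that the amine side would set the difference. The forecaster expected the change at C6-H6 to come before the change at C5-H8. The charge left on C5 should then draw H8 across. The forecaster argued that breaking a strong carbon-hydrogen bond and a nitrogen-hydrogen bond would be costly against an alkene with no conjugation to gain. The barrier should therefore be high. The forecaster concluded that a moderately exothermic step with heavy bond reorganisation should pass through a central transition state. A single stage through one transition state was the expected shape of the path.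

Now we can walk the path itself. For all the energies that come, the level is B3LYP-D3(BJ)/def2-SVP in the gas phase and the energies are given in electronic energy, unless something else is named; a barrier is counted from the complex of the two partners. For the bonds, the charges are IAO charges and the bond orders are of Wiberg's kind, in the IAO basis.

The four bonds to H6 and H8 are the ones to watch in the molecule, and at 2% of the stretch of the path in which the bonds change the electronic energy at B3LYP-D3(BJ)/def2-SVP in the gas phase is 13.2 kcal/mol above the complex of the two partners, with C7-H6 at 1.85 Å (bond order 0.06), C5-H8 at 1.87 Å (0.06), C6-H6 at 1.11 Å (0.89), N8-H8 at 1.03 Å (0.86).

Where along the stretch is the top of the climb? The transition state lies at 44% of the stretch of the path in which the bonds change. The blind forecast that the transition state would be central holds: judged by how far the bond changes have come, the transition state is central.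

How high is that top? The calculation finds a barrier in electronic energy above the complex of the two partners at B3LYP-D3(BJ)/def2-SVP in the gas phase that comes to 37.2 kcal/mol. Beside it stands a barrier in electronic energy above the complex of the two partners at ωB97M-V/def2-TZVP//B3LYP-D3(BJ)/def2-SVP in the gas phase that comes to 45.9 kcal/mol. On the height of the climb, the blind forecast of 50.0 kcal/mol for the barrier in electronic energy above the complex of the two partners at B3LYP-D3(BJ)/def2-SVP in the gas phase came out 12.8 kcal/mol too high.

How many stages does the path have? The blind forecast that the path would run in one stage holds: the path has a single stage.

Do the bonds change together or one after the other? Take the two bonds to H6 as a pair: C7-H6 is half changed at 42% of the stretch of the path in which the bonds change, and C6-H6 is half changed at 42% of that stretch. Then take the two bonds to H8: C5-H8 is half changed at 49% of that stretch, and N8-H8 is half changed at 48% of that stretch. At the saddle point itself, the bonds compare like this: at the transition state, C5-H8 is less advanced than C7-H6, and N8-H8 and C5-H8 are about equally far along at the transition state. The blind forecast that C6-H6 would change before C5-H8 along the path has the numbers leaning in its favour: they put C6-H6 ahead, though not by enough on every measure for a firm call.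

Beyond the saddle point, look again at the same four bonds, where at 98% of the stretch of the path in which the bonds change the electronic energy at B3LYP-D3(BJ)/def2-SVP in the gas phase is 6.6 kcal/mol above the complex of the two partners, with C7-H6 at 1.09 Å (bond order 0.92), C5-H8 at 1.09 Å (0.90), C6-H6 at 1.93 Å (0.04), N8-H8 at 1.84 Å (0.06).

The point at 98% of that stretch is not the path's end: its energy stands 16.2 kcal/mol above the minimum at the product end of the path. The calculation gives a reaction energy of -9.6 kcal/mol in electronic energy between the minima at the two ends of the path at B3LYP-D3(BJ)/def2-SVP in the gas phase.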